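`C[C:4](=[CH2:8])[C:3](F)=[CH2:1].C[CH:5]=[O:7]>>C[C:4]1=[C:3](F)[CH2:1][C@H:5](C)[O:7][CH2:8]1`

`C[C:4](=[CH2:8])[C:3](F)=[CH2:1].COC[CH:5]=[O:7]>>COC[C@H:5]1[CH2:1][C:3](F)=[C:4](C)[CH2:8][O:7]1`

The pair shown is made of two reactions of a single class: from left to right as drawn, a hetero-Diels-Alder reaction of a diene with a heterodienophile each time.

The single change between the two structures lies at C5, which bears a methyl group in the methyl member and a methoxymethyl group in the methoxymethyl member. The left-hand side of each reaction holds two molecules. One is the diene, common to both members, with carbon-carbon double bonds at C1-C3 and C4-C8, a fluorine on C3 and a methyl group on C4. The other is the heterodienophile, an aldehyde with its carbon-oxygen double bond at C5-O7. The right-hand side holds one molecule, a six-membered ring of C1, C3, C4, C8, O7 and C5. It has two bonds that the left-hand side lacks: C1-C5 forms between the two molecules, and C8-O7 forms between them as well. C1-C3 drops to a single bond, C4-C8 drops to a single bond, and C5-O7 drops to a single bond. C3-C4 rises to a double bond. On both sides the changed group stands directly on C5, an atom whose bonds change: on the aldehyde carbon at the left, and on the ring carbon between O7 and C1 at the right. The oxygen of the methoxymethyl group lies further off, two bonds from C5.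

One definition serves both members: right-hand side less left-hand side, taken between the separate, relaxed molecules of the two sides; the level B3LYP-D3(BJ)/def2-SVP and electronic energy are common to the four reaction energies; the four numbers rest on the structures optimised in the gas phase; lower means further towards the negative; at 1.0 kcal/mol or less apart, two reaction energies are too close to call.

In the gas phase, -27.7 kcal/mol is computed as the reaction energy of the methyl member, -30.6 kcal/mol as that of the methoxymethyl member: the methoxymethyl member is lower in reaction energy by 2.9 kcal/mol.

In a conductor-like polarizable continuum model of acetonitrile the reaction energy of the methyl member is -24.9 kcal/mol and that of the methoxymethyl member -27.2 kcal/mol; the difference comes to 2.3 kcal/mol, and the lower value belongs to the methoxymethyl member.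

The difference, the methoxymethyl member's reaction energy less the methyl member's, is what a formal exchange would cost or give: the methoxymethyl member's reaction forwards together with the methyl member's backwards.

Putting the conductor-like model of acetonitrile in place of the gas phase shifts the methyl member's reaction energy by +2.8 kcal/mol and the methoxymethyl member's by +3.4 kcal/mol; the difference reads -2.9 kcal/mol in the gas phase and -2.3 kcal/mol in the conductor-like model of acetonitrile and so changes by 0.6 kcal/mol.

For 479 pairs from 470 reactions of the class, a reaction energy shifts by 2.1 kcal/mol in the median, a difference by 0.6 kcal/mol (sizes only); eight in ten differences change by 1.3 kcal/mol at most; a lower member is named in the gas phase in 337 pairs; in the conductor-like model of acetonitrile that member stays lower in 318, gives way in 1, and the call is too close in 18; this pair was itself counted.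

If the pair is a new one of this class, take the difference in the conductor-like model of acetonitrile to be its value in the gas phase: within 1.3 kcal/mol of that value eight times out of ten; in 318 of the 337 ranked pairs the lower member stays the same; one reaction energy alone shifts by 2.1 kcal/mol in the median, at least double the 0.6 kcal/mol of a difference; the 1.3 kcal/mol reflects how the differences scatter, not how accurate the continuum model is.

The rule, applied to this pair, misses by 0.6 kcal/mol, within the 1.3 kcal/mol allowed; the methoxymethyl member stays the lower member, in the gas phase and in the conductor-like model of acetonitrile.

How often such an estimate holds was counted on some computed cases of the class; for further cases it may hold less often.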